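Groups at the reacting atoms in `C[C:8](=O)[O:4]/[CH:5]=[N:2]/C1CC1>>C[C:8](=O)[N:2](C1CC1)[CH:5]=[O:4]`: an acetyl group on O4, one hydrogen on C5, a cyclopropyl group on N2. The step drawn here, read from left to right, is a Mumm rearrangement. In the reactant `C[C:8](=O)[O:4]/[CH:5]=[N:2]/C1CC1`, the reacting atoms stand in a row: C8 is bound to O4, O4 is bound to C5, and C5 is double-bonded to N2. C8 is the acetyl carbon, and it carries a methyl group and a carbonyl oxygen besides O4. N2-C8 forms and O4-C8 breaks: C8 passes from O4 to N2. C5-O4 rises to a double bond, and C5-N2 drops to a single bond. The product `C[C:8](=O)[N:2]([CH:5]=[O:4])C1CC1` has three carbon groups on N2: acetyl through C8, formyl through C5, and the cyclopropyl group. The structures are the gas-phase ones throughout, and a solvent model is laid on them in single-point calculations; all barriers rest on electronic energies from B3LYP-D3(BJ)/def2-SVP; barriers are heights above the reactant at its lowest located minimum. From a conductor-like polarizable continuum model of acetonitrile to the SMD (solvation model based on density) continuum model of acetonitrile this step's barrier goes from 20.9 kcal/mol to 20.5 kcal/mol; that makes a shift of -0.4 kcal/mol. With 155 steps of this class counted, the shift of the barrier has -0.5 kcal/mol as its median and -0.8 kcal/mol to -0.3 kcal/mol as the span of eight in ten; this step is one of the counted; it lies within that span. When a further step of the class is taken up, the barrier in the conductor-like model of acetonitrile less 0.5 kcal/mol serves as the estimate of the one in the SMD model of acetonitrile, in most cases within 0.3 kcal/mol, the span's greatest distance from the median; the margin speaks of the shift alone and leaves open whether either model is right; at 0.3 kcal/mol the margin is over half of the median's 0.5 kcal/mol: the rule says which way the barrier shifts rather than how far. Carried out on this step, the rule gives 20.9 kcal/mol less 0.5 kcal/mol, that is 20.4 kcal/mol; the calculation in the SMD model of acetonitrile gives 20.5 kcal/mol, and that leaves 0.1 kcal/mol, inside the margin; without the 0.5 kcal/mol of the rule the gap is 0.4 kcal/mol.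

How often such an estimate holds was counted on some computed cases of the class; for further cases it may hold less often.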